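`COC(=O)[N-:3][N+:6](C)=[CH2:2].CC(C)[C:9]#[CH:1]>>COC(=O)[N:3]1[N:6](C)[CH2:2][C:9](C(C)C)=[CH:1]1`

`COC(=O)[N-:3][N+:6](C)=[CH2:2].Fc1ccc([C:9]#[CH:1])cc1>>COC(=O)[N:3]1[N:6](C)[CH2:2][C:9](c2ccc(F)cc2)=[CH:1]1`

The two reactions drawn here belong to one class: read from left to right, each is a 1,3-dipolar cycloaddition of an azomethine imine to an alkyne.

The two structures differ at one place: the group on C9, an isopropyl group in the isopropyl member and a 4-fluorophenyl group in the 4-fluorophenyl member. The azomethine imine is the same molecule in both. Its three-atom unit runs from the methylene carbon C2 through N6 to N3: C2 is doubly bonded to N6, N6 carries a methyl group and the formal positive charge, and N3 carries a methoxycarbonyl group and the formal negative charge. The partner in each member is a terminal alkyne, whose triple bond joins C9 to C1; C1 bears a hydrogen atom, and C9 bears the varied group. In each member two bonds form, C2-C9 and N3-C1, and the drawing marks none as breaking. C2-N6 drops to a single bond, and C9-C1 drops to a double bond. The varied group stands directly on C9, an atom that gains a bond. In the isopropyl group the atom attached to C9 is a carbon carrying two methyl groups and one hydrogen; in the 4-fluorophenyl group it is a carbon of a benzene ring, with fluorine para to it. Each product is a five-membered ring of N3, N6, C2, C9 and C1, with the two nitrogens still bonded to each other and the double bond between C9 and C1. The methoxycarbonyl group stays on N3, the methyl group on N6 and the varied group on C9, next to the methylene carbon C2.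

For either member a barrier is the height above the separated molecules; the level and the medium stay the same throughout: B3LYP-D3(BJ)/def2-SVP, in the gas phase; both kinds of energy rest on the geometries computed at B3LYP-D3(BJ)/def2-SVP, and the harmonic frequencies are computed there too; gaps of 1.0 kcal/mol or less are left uncalled; a free energy here means 298.15 K and an ideal gas at 1 atm for every molecule; from two separated molecules a barrier in free energy also counts the free motion that is lost when the two move as one at the saddle point, which the electronic energy leaves out.

The barriers in electronic energy are 2.8 kcal/mol for the isopropyl member and 2.3 kcal/mol for the 4-fluorophenyl member: 0.5 kcal/mol apart, and so too close to call.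

In free energy, the isopropyl member has a barrier of 16.8 kcal/mol and the 4-fluorophenyl member one of 15.0 kcal/mol: the 4-fluorophenyl member has the lower barrier, by 1.8 kcal/mol.

Between electronic energy and free energy the two barriers move by +14.0 kcal/mol (the isopropyl member) and +12.7 kcal/mol (the 4-fluorophenyl member); with its sign, as the 4-fluorophenyl member's barrier less the isopropyl member's, the gap reads -0.5 kcal/mol and then -1.8 kcal/mol: a move of 1.3 kcal/mol.

For the 147 pairs counted in this class, which 168 reactions make up, barriers move by 13.7 kcal/mol in the median, gaps by 0.6 kcal/mol, each taken without its sign; in eight of ten pairs the gap moves by 1.0 kcal/mol at most; taken over the 103 pairs whose gap is called in electronic energy: the same order in free energy in 92, the other order in none, too close to call in 11; this pair is one of those counted.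

Turning to a further pair of the class, the estimate of the gap in free energy is the gap in electronic energy, to within 1.0 kcal/mol in eight cases of ten; against a gap's 0.6 kcal/mol, a barrier's own median move is 13.7 kcal/mol: twice as much or more; these numbers leave aside how near the harmonic treatment comes to the truth.

Here the gap moves by 1.3 kcal/mol, which is beyond the allowance of 1.0 kcal/mol; too close to call in electronic energy, the pair's order is called in free energy: the 4-fluorophenyl member has the lower barrier.

How often such an estimate holds was counted on some computed cases of the class; for further cases it may hold less often.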